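I was given this step to work through: what happens along the way, and how much does it cost?

Let us begin with the drawing, `C/[N:8]=[C:7](C)/[CH:1]=[C:9](/c1ccc(Cl)cc1)[CH3:3]>>C[NH:8]/[C:7](C)=[CH:1]\[C:9](c1ccc(Cl)cc1)=[CH2:3]`. N8 carries a methyl group and stands doubly bonded to C7. C7 carries a methyl group of its own and is joined to C1, which bears one hydrogen. C1 is doubly bonded to C9. C9 carries the chlorophenyl ring and also C3, a methyl carbon, and H3 is one of the hydrogens on C3. Reading across to the right-hand side, H3-C3 breaks and H3-N8 forms. C3-C9 rises to a double bond, C9-C1 drops to a single bond, C1-C7 rises to a double bond and C7-N8 drops to a single bond. As drawn, from left to right, this step is a [1,5] sigmatropic shift of hydrogen from a methyl group, cis to the imine carbon and facing the lone pair of nitrogen, to the nitrogen of a 1-azadiene, giving a dienamine.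

Before any numbers, consider what a forecaster reasoned from these structures alone. The forecaster reasoned that the hydrogen would be shared between the two ends in a single cyclic transition state. It expected no intermediate on the way. It reasoned that the carbon end and the nitrogen end would be coupled to the same movement of the double bonds, and it expected neither bond change to run noticeably ahead of the other. The path should therefore run in one stage, with the two bonds changing together. The forecaster thought the step would be roughly thermoneutral to mildly uphill, and it expected the transition state near the middle of the path. It argued that the methyl carbon-hydrogen bond would be strong and unactivated (a mistake, since that bond is allylic and so activated), and it expected only modest help from the nitrogen lone pair. It concluded that these points would decide the height of the barrier.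

Now to the calculation. Energies are given in electronic energy at B3LYP-D3(BJ)/def2-SVP in the gas phase and a barrier is counted from the minimum at the reactant end of the path, unless something else is named. In what comes next, by bond order is meant the Wiberg bond order in the IAO basis, by charge the IAO charge. Keep your eye on H3, with C3 and N8 on either side of it. 26% of the way along the stretch of the path in which the bonds change, the electronic energy at B3LYP-D3(BJ)/def2-SVP in the gas phase lies 13.8 kcal/mol above the minimum at the reactant end of the path; H3-N8 measures 1.63 Å (bond order 0.15), H3-C3 measures 1.14 Å (0.76).

Where does the transition state lie? The transition state lies at 44% of the stretch of the path in which the bonds change. The blind forecast that the transition state would be central holds: the two forming and breaking bonds have made 51% of their change in bond order at the transition state, on average: by that measure (under 40% early, over 60% late) it is central; where it lies on the way, in per cent of the stretch, is another measure.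

How high is the climb to it? The calculation finds a barrier of 25.7 kcal/mol above the minimum at the reactant end of the path, in electronic energy at ωB97M-V/def2-TZVP//B3LYP-D3(BJ)/def2-SVP in the gas phase. Along the path itself there stands a barrier of 21.4 kcal/mol above the minimum at the reactant end of the path, in electronic energy at B3LYP-D3(BJ)/def2-SVP in the gas phase. The blind forecast of 38.0 kcal/mol for the barrier in electronic energy above the minimum at the reactant end of the path at B3LYP-D3(BJ)/def2-SVP in the gas phase was 16.6 kcal/mol too high.

Do H3-C3 and H3-N8 change together or one after the other? The blind forecast that the two bonds would change together along the path is left without a verdict here. At the transition state, H3-C3 and H3-N8 are about equally far along. H3-C3 has made half of its change by 43% of the stretch of the path in which the bonds change, and H3-N8 has made half of its change by 45% of that stretch. As for the shape of the path, the blind forecast that the path would run in one stage holds: along the path the bonds change in one stage.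

Further on, the atoms to watch are H3, C3 and N8 again. 76% of the way along the stretch of the path in which the bonds change, the electronic energy at B3LYP-D3(BJ)/def2-SVP in the gas phase lies 9.7 kcal/mol above the minimum at the reactant end of the path; H3-N8 measures 1.03 Å (bond order 0.79), H3-C3 measures 1.78 Å (0.09). From the point at 76% of that stretch the energy has 9.3 kcal/mol yet to fall to the minimum at the product end of the path. The calculation gives a reaction energy that comes to 0.4 kcal/mol between the minima at the two ends of the path, in electronic energy at B3LYP-D3(BJ)/def2-SVP in the gas phase.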